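In `C[CH:4]([C:9](C#N)=[O:6])[NH2:2]>>C[CH:4]1[O:6][C:9]1(C#N)[NH2:2]` the bonds to be made are C9-N2 and C4-O6, the bond to be broken is C4-N2, and C9-O6 drops to a single bond. Sorted by what happens to the bonds, this step stands with steps that start from one molecule, from two public data sets, recomputed alike, in which likewise a carbon-nitrogen bond forms, a carbon-oxygen bond forms, a carbon-nitrogen bond breaks and a carbon-oxygen double bond becomes a single bond. The sorting looks at the changing bonds and at which of them share an atom, at nothing beyond in the molecule; the members hold up to 9 non-hydrogen atoms. The reactant is a neutral open-chain carbonyl compound of seven non-hydrogen atoms. C4 is a saturated carbon that carries a methyl group, one hydrogen and the amino nitrogen N2, and its fourth neighbour is the carbonyl carbon C9. Besides its double bond to O6, C9 carries the cyano group. N2 bears two hydrogens, and O6 is a terminal oxygen whose one partner is C9. The changing bonds run among four atoms: two neighbouring carbons, one nitrogen and one oxygen. The product is an oxirane, in which C4, O6 and C9 form a three-membered ring. In that ring C9 now bears the amino group and the cyano group, while C4 bears the methyl group and one hydrogen. Geometries from B3LYP-D3(BJ)/def2-SVP; on them electronic energies in the gas phase, barriers from the minimum at the reactant end of the path. This step's barrier is 69.5 kcal/mol at B3LYP-D3(BJ)/def2-SVP and 70.3 kcal/mol at ωB97M-V/def2-TZVP: it moves by +0.8 kcal/mol. Eight of ten of the 109 steps of its class computed alike show a move between -5.6 kcal/mol and +1.6 kcal/mol, with a median of -2.7 kcal/mol: this step lies inside that span. A median move of -2.7 kcal/mol is less than the scatter around it: the allowance counts for more than the median; for a next step computed alike expect the barrier at ωB97M-V/def2-TZVP within 4.3 kcal/mol of its barrier at B3LYP-D3(BJ)/def2-SVP plus the class's median: in the class itself that held for eight of ten or more of the steps. Left as it stands, this step's 69.5 kcal/mol at B3LYP-D3(BJ)/def2-SVP lies 0.8 kcal/mol from its barrier at ωB97M-V/def2-TZVP; with the median added the sum reads 66.8 kcal/mol and misses by 3.5 kcal/mol: within the allowance; on this step the median added makes the miss larger, not smaller. The 109 steps counted include this step.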